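In the reaction `CC[C:7]#[N+:8][O-:2].COC[C:3](C)=[CH2:4]>>CC[C:7]1=[N:8][O:2][C@:3](C)(COC)[CH2:4]1`, two bonds have to form, C7-C4 and O2-C3, and a ring of five atoms closes through C7, N8, O2, C3 and C4. C7-N8 drops to a double bond and C4-C3 drops to a single bond. The molecule `CC[C:7]#[N+:8][O-:2]` is common to both reactions compared here. The alkene carries a methyl group on C3 and one further group on the same atom: methoxymethyl in `[CH2:4]=[C:3](C)COC`, formyl in `[CH2:4]=[C:3](C)C=O`. The varied group sits directly on C3, one end of the new bond O2-C3, and next to C4, the methylene end of the new bond C7-C4. What does this exchange do to the barrier? How far has each new bond come at the transition state of each member, what charge sits on C3 and C4, and where does each step end?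

One convention serves for the energies: here the level is ωB97M-V/def2-TZVP//B3LYP-D3(BJ)/def2-SVP in the gas phase, energies are told in electronic energy and a barrier is measured from the separated molecules, save where something else is named. Going from the formyl member to the methoxymethyl member raises the barrier in electronic energy above the separated molecules at ωB97M-V/def2-TZVP//B3LYP-D3(BJ)/def2-SVP in the gas phase by 1.1 kcal/mol, from 12.0 kcal/mol to 13.1 kcal/mol. For the same two reactions, the barrier in electronic energy above the separated molecules at B3LYP-D3(BJ)/def2-SVP in the gas phase for the formyl member, 6.6 kcal/mol, is lower than that for the methoxymethyl member, 8.4 kcal/mol.

Now the transition states. In both members the reacting atoms form a ring of five atoms, and the formyl member is s-cis: the non-reacting carbonyl group on C3 has its oxygen on the same side of its bond to C3 as the double bond C4-C3. Bond orders and charges carry the comparison from here: the charges are IAO charges and the bond orders are of Wiberg's kind, in the IAO basis, at B3LYP-D3(BJ)/def2-SVP. Placed on the path, the transition state is early in both members. As for the new bonds, O2-C3 at the varied atom and then C7-C4 beside it, the two members are about the same in the share of its change in bond order that C7-C4 has made, the share of its change in bond order that O2-C3 has made and the charge on C7, all at the transition state. Where the step ends, the reaction energy in electronic energy between the separate, relaxed molecules of the two sides at ωB97M-V/def2-TZVP//B3LYP-D3(BJ)/def2-SVP in the gas phase for the formyl member, -47.1 kcal/mol, is higher than that for the methoxymethyl member, -52.3 kcal/mol.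

The charges on the reacting atoms come next. At C3, the atom that bears the group, the charge on C3 at the transition state of the methoxymethyl member, 0.05 e, is more positive than that at the transition state of the formyl member, -0.01 e. O2, the atom joining C3, carries -0.33 e on O2 at the transition state of the formyl member and -0.35 e on O2 at the transition state of the methoxymethyl member. One atom along, at C4, the charge on C4 at the transition state of the methoxymethyl member, -0.32 e, is more negative than that at the transition state of the formyl member, -0.28 e. Does the charge on C4 at the transition state go along with the barrier in this pair?

In this pair the lower barrier in electronic energy above the separated molecules at ωB97M-V/def2-TZVP//B3LYP-D3(BJ)/def2-SVP in the gas phase goes with the less negative charge on C4 at the transition state.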